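Read as drawn, the dipole `C[N-:9][N+:6]#[C:3]C(F)(F)F` carries a trifluoromethyl group on C3 and a methyl group on N9, with N6 between the two ends. The alkene `CO/[CH:8]=[CH:7]/C` carries a methoxy group on C8 and a methyl group on C7, on opposite sides of the double bond. In the product `CO[C@@H:8]1[N:9](C)[N:6]=[C:3](C(F)(F)F)[C@H:7]1C` the bonds C3-C7 and N9-C8 are new bonds, and the drawn ring has five members. C7-C8 drops to a single bond, and the ring keeps a double bond between C3 and N6.

From these structures the forecaster reasoned that the methoxy group would push electron density onto C7. It reasoned that the trifluoromethyl group would draw density away from C3. The forecaster concluded that this matched pair of ends should ease the approach, while the two substituents on the alkene were expected to add some cost. The forecaster assumed that the dipole needs little distortion, so a low barrier was expected. For the reaction energy the forecaster argued that two pi bonds would be exchanged for two sigma bonds and that the formal charge separation would be lost. It thought that the ring would be well stabilised, and a strongly negative value was expected.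

A word on conventions comes before any energy: the level is ωB97M-V/def2-TZVP//B3LYP-D3(BJ)/def2-SVP in the gas phase and the energies are given in electronic energy, unless something else is named; a barrier is counted from the separated molecules. For the cycloaddition the calculation finds a 6.3 kcal/mol barrier in electronic energy above the separated molecules at ωB97M-V/def2-TZVP//B3LYP-D3(BJ)/def2-SVP in the gas phase. On the height of this step, the blind forecast of 9.0 kcal/mol for the barrier in electronic energy above the separated molecules at ωB97M-V/def2-TZVP//B3LYP-D3(BJ)/def2-SVP in the gas phase lies 2.7 kcal/mol over the calculated value. Across the whole step the same treatment yields a reaction energy of -75.5 kcal/mol in electronic energy between the separate, relaxed molecules of the two sides at ωB97M-V/def2-TZVP//B3LYP-D3(BJ)/def2-SVP in the gas phase. The blind forecast of -52.0 kcal/mol for the reaction energy in electronic energy between the separate, relaxed molecules of the two sides at ωB97M-V/def2-TZVP//B3LYP-D3(BJ)/def2-SVP in the gas phase lies 23.5 kcal/mol over the calculated value.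

The starting point of the count is the next thing to vary. With the two partners already associated, the same saddle point stands for an 11.1 kcal/mol barrier in electronic energy above the complex of the two partners at ωB97M-V/def2-TZVP//B3LYP-D3(BJ)/def2-SVP in the gas phase. At the level of the geometry itself, counted from the complex of the two partners the barrier in electronic energy at B3LYP-D3(BJ)/def2-SVP in the gas phase is 7.3 kcal/mol higher than counted from the separated molecules. The depth of the complex is no sharp number here: in a double-zeta basis close partners borrow each other's basis functions, and that lowers both the complex and the transition state by a few kcal/mol against the separated molecules.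

What remains is the level applied to fixed geometries: keeping the structures of the saddle point and of the minima on both sides as B3LYP-D3(BJ)/def2-SVP gave them, the barrier in electronic energy above the separated molecules in the gas phase is 0.2 kcal/mol at B3LYP-D3(BJ)/def2-SVP, 4.4 kcal/mol at B3LYP-D3(BJ)/def2-TZVP, 5.0 kcal/mol at M06-2X/6-311+G(d,p), 5.2 kcal/mol at ωB97X-D/6-311+G(d,p) and 6.3 kcal/mol at ωB97M-V/def2-TZVP. Set against the geometry's own level, going from B3LYP-D3(BJ)/def2-SVP to B3LYP-D3(BJ)/def2-TZVP//B3LYP-D3(BJ)/def2-SVP, in electronic energy in the gas phase, raises the barrier, counted from the separated molecules, by 4.2 kcal/mol. With another functional, going from B3LYP-D3(BJ)/def2-SVP to M06-2X/6-311+G(d,p)//B3LYP-D3(BJ)/def2-SVP, in electronic energy in the gas phase, raises the barrier, counted from the separated molecules, by 4.8 kcal/mol. As the final entry, going from B3LYP-D3(BJ)/def2-SVP to ωB97X-D/6-311+G(d,p)//B3LYP-D3(BJ)/def2-SVP, in electronic energy in the gas phase, raises the barrier, counted from the separated molecules, by 4.9 kcal/mol.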